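`C([N:3]1[C@@H](C[C@@H](C1)N1CCc2c1ccc(c2)Cl)C(N1CCSC1)=O)CC[CH2:9][Br:7]`

N3-C9 has to be made and C9-Br7 has to be broken in this drawing: `C([N:3]1[C@@H](C[C@@H](C1)N1CCc2c1ccc(c2)Cl)C(N1CCSC1)=O)CC[CH2:9][Br:7]>>C1CC[CH2:9][N+:3]12[C@H](C(=O)N1CCSC1)C[C@H](N1c3c(cc(Cl)cc3)CC1)C2.[Br-:7]`. The drawing shows a displacement of bromide by an amine of the same chain, which closes a ring.

I start by reading the substrate as drawn. On the left, N3 is a neutral ring nitrogen with three carbon neighbours. On the right, it has four carbon neighbours and a formal positive charge. C9 is the methylene end of the four-carbon chain on N3, and it carries Br7. The ring carbon next to N3 bears a carbonyl group, whose nitrogen belongs to a second ring, one that contains sulfur. The chlorinated bicyclic amine stands on a ring carbon that is not bonded to N3. The new ring in the drawn product has five atoms, and it shares its charged nitrogen with the old ring, which also has five.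

That leaves a few plain questions. How long are N3-C9 and C9-Br7 at the saddle? What are their bond orders there? How high is the barrier, and where does the step finish?

The reactant has C9-Br7 of length 1.95 Å at the reactant end. The saddle point shows N3-C9 measuring 2.06 Å and C9-Br7 at 2.50 Å in the transition structure. A word on the scale: bond orders are Wiberg values, computed with GFN2-xTB. That same structure carries an N3-C9 bond order of 0.31 at the saddle point and a C9-Br7 bond order of 0.57. On the other side, the product has N3-C9 measuring 1.51 Å in the path's last minimum.

Now for the energy. Behind both geometries and energies stands a neural network potential, OrbMol v2. For the energies here, gas-phase electronic energy is meant, measured from the path's first minimum, if nothing else is said. The calculation puts the step at a barrier of 23.1 kcal/mol. The step finishes with a reaction energy that comes to -9.9 kcal/mol between the two end minima, where the products lie together as an ion pair. The path started from one starting conformer. The potential approximates ωB97M-V with def2-TZVPD.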